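Which bonds change in the step `C[C@@H:8]1[N:4]=[N:7][CH2:5][CH:6]=[C:2]1C1CC1>>C/[CH:8]=[C:2](\C1CC1)[CH:6]=[CH2:5].[N:4]#[N:7]`, and what does the calculation give for its two sides? C8 carries a methyl group and a hydrogen and is a stereocentre as drawn, C2 next to it carries a cyclopropyl group, and C5 is a methylene carbon. The step drawn here, read from left to right, is a retro-Diels-Alder loss of dinitrogen from a 3,6-dihydropyridazine to a diene. The left side holds one molecule, `C[C@@H:8]1[N:4]=[N:7][CH2:5][CH:6]=[C:2]1C1CC1`: a six-membered ring with two adjacent nitrogen atoms joined by a double bond, and with one carbon-carbon double bond. The right side holds two molecules, the diene `[CH2:5]=[CH:6]/[C:2](=[CH:8]/C)C1CC1` and dinitrogen `[N:4]#[N:7]`. Two bonds break, C8-N4 and C5-N7, and the ring is open. The two nitrogen atoms leave as one molecule, in which N7-N4 rises to a triple bond. C2-C6, the double bond of the ring, drops to a single bond and links the two double bonds of the diene. C8-C2 rises to a double bond, and C6-C5 rises to a double bond. The stereocentre at C8 is lost; in its place the diene is drawn with a defined geometry at C8-C2, the methyl group on C8 cis to the cyclopropyl group on C2. C5 ends as the methylene end of the diene. A reaction energy here is the product side's energy less the reactant side's, taken between the separate, relaxed molecules of the two sides; everything here is at B3LYP-D3(BJ)/def2-SVP in the gas phase, the geometries and harmonic frequencies too; the class is one in which one molecule becomes two. This step has an electronic reaction energy of -29.7 kcal/mol; with zero-point energy it stands at -33.8 kcal/mol: a correction of -4.1 kcal/mol. Every vibration keeps some energy even at absolute zero, its zero-point energy; one molecule ends as two, so some vibrations have turned into free motion, and the product side holds less zero-point energy. Over all 8,144 computed steps in which one molecule becomes two, whatever their class, none larger than 24 non-hydrogen atoms, around a median of -3.8 kcal/mol, four in five of the corrections lie from -5.0 kcal/mol to -2.4 kcal/mol; a step of an unknown class can go by this: take 3.8 kcal/mol off its electronic reaction energy, give or take 1.4 kcal/mol. Set apart as this class, 345 counted steps show a median correction of -4.0 kcal/mol, with -4.3 kcal/mol to -3.7 kcal/mol for four in five; the step told here stands inside that range. The class's rule gives a further step's reaction energy with zero-point energy as its electronic reaction energy less 4.0 kcal/mol, give or take 0.3 kcal/mol, that range's farthest reach from its median; the two margins come from how far the corrections scatter; the error of the level itself is in neither. The coarser rule, worked on this step, gives -33.5 kcal/mol where the calculation has -33.8 kcal/mol: 0.3 kcal/mol apart, inside the coarser rule's margin of 1.4 kcal/mol. By the class's median, -29.7 kcal/mol less 4.0 kcal/mol, the estimate for this step is -33.7 kcal/mol: a gap of 0.1 kcal/mol to the computed -33.8 kcal/mol, inside the class's margin of 0.3 kcal/mol; on this step the class's rule is the closer of the two.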